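`C/[CH:2]=[C:4](\N)[CH3:6].C/[N:8]=[CH:7]/C`

Six atoms carry every change in this step: C2, C4, C6, H6, N8 and C7, which form a ring of six atoms at the saddle point. The two molecules that meet are `C/[CH:2]=[C:4](\N)[CH3:6]` and `C/[N:8]=[CH:7]/C`, and the whole event is `C/[CH:2]=[C:4](\N)[CH3:6].C/[N:8]=[CH:7]/C>>C[NH:8][CH:7](C)[CH:2](C)[C:4](N)=[CH2:6]`. Read from the drawn structures, C7-C2 forms and N8-H6 forms, while C6-H6 breaks. Around the ring, C4-C2 drops to a single bond, C6-C4 rises to a double bond, and C7-N8 drops to a single bond. The product `[CH2:6]=[C:4](N)[CH:2](C)[CH:7](C)[NH:8]C` thus holds a new carbon-carbon link between the two former partners, a secondary amine where the imine nitrogen stood, and a terminal methylene group at C6.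

The saddle point and the minima on both sides were optimised at B3LYP-D3(BJ)/def2-SVP; every other level discussed below is a single point on those structures. Two questions are open. How high is the barrier at the geometry's own level? How far does the number differ when the same structures are evaluated at the other levels?

A convention comes before any energy: what follows is electronic energy at B3LYP-D3(BJ)/def2-SVP in the gas phase wherever nothing else is named, with each barrier counted from the separated molecules. For the geometry's own level the calculation finds a barrier in electronic energy above the separated molecules at B3LYP-D3(BJ)/def2-SVP in the gas phase that comes to 21.7 kcal/mol. The nearest relative by name is the same functional and basis set with the dispersion term left out, for which the computed value is a barrier in electronic energy above the separated molecules at B3LYP/def2-SVP//B3LYP-D3(BJ)/def2-SVP in the gas phase that comes to 31.3 kcal/mol. On the part played by that term, at B3LYP-D3(BJ)/def2-SVP, in electronic energy, the D3(BJ) dispersion term lowers the barrier, counted from the separated molecules, by 9.6 kcal/mol. The remaining level differs from the geometry's own in both functional and basis set, and it yields a barrier in electronic energy above the separated molecules at ωB97M-V/def2-TZVP//B3LYP-D3(BJ)/def2-SVP in the gas phase that comes to 30.3 kcal/mol. Set against the geometry's own level, in electronic energy in the gas phase, the change from B3LYP-D3(BJ)/def2-SVP to ωB97M-V/def2-TZVP//B3LYP-D3(BJ)/def2-SVP raises the barrier, counted from the separated molecules, by 8.6 kcal/mol.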